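`C/[CH:6]=[CH:4]/[CH:1]=[CH:7]/CO.N#C[CH:5]=[CH2:9]`

What has to change for the two molecules to become one? Two bonds form, C6-C5 and C7-C9. The bond C4-C1 rises to a double bond. Each of the bonds C6-C4, C1-C7 and C5-C9 drops to a single bond. The whole step is `C/[CH:6]=[CH:4]/[CH:1]=[CH:7]/CO.N#C[CH:5]=[CH2:9]>>C[C@H:6]1[CH:4]=[CH:1][C@@H:7](CO)[CH2:9][C@@H:5]1C#N`.

Who brings which atoms? The diene `C/[CH:6]=[CH:4]/[CH:1]=[CH:7]/CO` carries a methyl group on C6 and a hydroxymethyl group on C7, the two ends of its chain of four carbons. The alkene `N#C[CH:5]=[CH2:9]` carries its cyano group on C5, and C9 is its methylene end. In the product `C[C@H:6]1[CH:4]=[CH:1][C@@H:7](CO)[CH2:9][C@@H:5]1C#N` the methyl-bearing carbon C6 is therefore joined to the cyano-bearing carbon C5, and C7 to the methylene carbon. At the saddle point the reacting atoms form a ring of six atoms, and the approach is exo.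

Before any height is quoted, a sceptic asks what kind of number it is and from where it is counted. Here energies are given in electronic energy at B3LYP-D3(BJ)/def2-SVP in the gas phase, unless something else is named, and a barrier is counted from the separated molecules. The saddle point and the minima on both sides were optimised at that level; every other level is a single point on those structures.

How high is the barrier at the geometry's own level? The calculation finds an 11.6 kcal/mol barrier in electronic energy above the separated molecules at B3LYP-D3(BJ)/def2-SVP in the gas phase. What does the product side look like from the same zero? The answer is a reaction energy of -45.4 kcal/mol in electronic energy between the separate, relaxed molecules of the two sides at B3LYP-D3(BJ)/def2-SVP in the gas phase.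

How much of that number belongs to the level chosen? Take the second level named, on the same structures. It gives a 15.1 kcal/mol barrier in electronic energy above the separated molecules at B3LYP-D3(BJ)/def2-TZVP//B3LYP-D3(BJ)/def2-SVP in the gas phase. As a shift, set against B3LYP-D3(BJ)/def2-SVP, B3LYP-D3(BJ)/def2-TZVP//B3LYP-D3(BJ)/def2-SVP raises the barrier, counted from the separated molecules, by 3.5 kcal/mol, both in electronic energy in the gas phase. For the reaction as a whole the single points yield a reaction energy of -37.8 kcal/mol in electronic energy between the separate, relaxed molecules of the two sides at B3LYP-D3(BJ)/def2-TZVP//B3LYP-D3(BJ)/def2-SVP in the gas phase.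

What does the third level say? Its single points come to an 18.7 kcal/mol barrier in electronic energy above the separated molecules at ωB97X-D/def2-TZVP//B3LYP-D3(BJ)/def2-SVP in the gas phase, alongside a reaction energy of -46.4 kcal/mol in electronic energy between the separate, relaxed molecules of the two sides at ωB97X-D/def2-TZVP//B3LYP-D3(BJ)/def2-SVP in the gas phase. Against the geometry's own level the difference is stated directly: set against B3LYP-D3(BJ)/def2-SVP, ωB97X-D/def2-TZVP//B3LYP-D3(BJ)/def2-SVP raises the barrier, counted from the separated molecules, by 7.1 kcal/mol, both in electronic energy in the gas phase.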